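`FC(F)(F)[C:8]1=[C:4](C(F)(F)F)[C@:1]2(c3ccc(Br)cc3)O[C@H:9]1[CH:2]=[CH:6]2>>FC(F)(F)[c:8]1[c:4](C(F)(F)F)[c:1](-c2ccc(Br)cc2)o[cH:9]1.[CH:6]#[CH:2]`

`COC(=O)C[C@:1]12O[C@H:9]([CH:2]=[CH:6]1)[C:8](C(F)(F)F)=[C:4]2C(F)(F)F>>COC(=O)C[c:1]1o[cH:9][c:8](C(F)(F)F)[c:4]1C(F)(F)F.[CH:6]#[CH:2]`

As drawn, from left to right, either reaction is a retro-Diels-Alder loss of an alkyne from a 7-oxanorbornadiene to a furan.

The single change between the two structures is the group on C1: the 4-bromophenyl member carries there a benzene ring with bromine para to the point of attachment, and the (methoxycarbonyl)methyl member carries a methylene carbon that bears a methyl ester group. All else is drawn alike. In each reactant a six-membered carbon ring runs through C1, C4, C8, C9, C2 and C6, and an oxygen bridges C1 and C9. C4 and C8 are joined by a double bond, and each carries a trifluoromethyl group. C2 and C6 are joined by another double bond, and each carries one hydrogen, as does C9. In both members two bonds break, C1-C6 and C9-C2, and none forms. The varied group thus stands on an atom that loses a bond. C2-C6 ends as the triple bond of acetylene, the same product for both members. The atoms C1, C4, C8, C9 and the oxygen stay joined as a five-membered ring, in which C1-C4 and C8-C9 rise to double bonds and C4-C8 drops to a single bond. This ring is the furan, with the two trifluoromethyl groups on C4 and C8, a hydrogen on C9 and the varied group on C1.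

The barriers are told in electronic energy, in the gas phase; both members' barriers are counted from the reactant at its lowest located minimum; which barrier is the lower is said only for gaps over 1.0 kcal/mol; both levels are asked on one set of geometries, optimised at B3LYP-D3(BJ)/def2-SVP.

The 4-bromophenyl member's barrier stands at 33.9 kcal/mol and the (methoxycarbonyl)methyl member's at 36.2 kcal/mol at B3LYP-D3(BJ)/def2-SVP; the gap is 2.3 kcal/mol, and the lower barrier is the 4-bromophenyl member's.

At ωB97M-V/def2-TZVP the calculation gives 39.7 kcal/mol for the 4-bromophenyl member and 40.9 kcal/mol for the (methoxycarbonyl)methyl member: the 4-bromophenyl member has the lower one, by 1.2 kcal/mol.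

The 4-bromophenyl member's barrier moves by +5.8 kcal/mol from B3LYP-D3(BJ)/def2-SVP to ωB97M-V/def2-TZVP, the (methoxycarbonyl)methyl member's by +4.7 kcal/mol; the gap between the two, counted as the (methoxycarbonyl)methyl member's barrier less the 4-bromophenyl member's, changes from +2.3 kcal/mol to +1.2 kcal/mol, by 1.1 kcal/mol.

Taking the counted pairs of the class together, 202 pairs of 157 reactions, by size, the median move is 5.6 kcal/mol for a barrier and 0.4 kcal/mol for a gap, and eight gaps of ten move by 0.9 kcal/mol or less; counted over the 95 pairs whose gap is called at B3LYP-D3(BJ)/def2-SVP: the same order at ωB97M-V/def2-TZVP in 73, the other order in none, too close to call in 22; this pair is among those counted.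

Where a further pair of the class comes in, the gap at ωB97M-V/def2-TZVP is usually found within 0.9 kcal/mol of the gap at B3LYP-D3(BJ)/def2-SVP; a barrier by itself moves by 5.6 kcal/mol in the median, at least twice as far as a gap (0.4 kcal/mol); these numbers are on the change of level alone, not on how true either level is.

This pair's own move of the gap, 1.1 kcal/mol, lies beyond the 0.9 kcal/mol of eight in ten; the 4-bromophenyl member has the lower barrier at B3LYP-D3(BJ)/def2-SVP and at ωB97M-V/def2-TZVP alike: the order holds.

How often such an estimate holds was counted on some computed cases of the class; for further cases it may hold less often.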